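`C[CH2:9][N:4](N)[C:5](N)=O`

C5-H9 has to be made, and C9-H9 and N4-C5 have to be broken, in `C[CH2:9][N:4](N)[C:5](N)=O>>C/[CH:9]=[N:4]\N.N[CH:5]=O`. What is called its class here: steps of two public data sets, computed anew, whose bonds form, break and change in order between the same elements and in the same pattern as this one's.

What is the starting molecule? In `C[CH2:9][N:4](N)[C:5](N)=O` the carbonyl carbon C5 carries a double-bonded oxygen, a terminal amino group and N4. N4 has three neighbours and no hydrogen: C5, the nitrogen of an amino group, and C9. C9 is the methylene carbon of an ethyl group, and it bears a methyl group, H9 and one further hydrogen. No atom of this molecule has a formal charge, and it contains no ring.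

Where does the hydrogen go? H9 leaves C9 and ends on C5. Both carbons are bonded to N4 in the reactant, one on each side, so the hydrogen passes between two neighbours of the same nitrogen.

What becomes of N4? N4-C5 breaks, and the one molecule comes apart into two. C9-N4 rises to a double bond. N4 keeps its amino group through the step, C9 keeps its methyl group, and C5 keeps its oxygen and its amino group.

How many atoms take a direct part? Four do: C5, H9, C9 and N4. At the saddle point these reacting atoms form a ring of four atoms.

What is new in the products? `C/[CH:9]=[N:4]\N` is the hydrazone of acetaldehyde, with its new double bond between C9 and N4, and C9 now bears a single hydrogen. `N[CH:5]=O` is formamide, in which H9 is the new substituent on C5.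

Electronic energies in the gas phase, barriers from the minimum at the reactant end of the path; both levels on geometries from B3LYP-D3(BJ)/def2-SVP. This step's barrier reads 91.6 kcal/mol at B3LYP/def2-SVP and 91.6 kcal/mol at B3LYP-D3(BJ)/def2-SVP, a move by 0.0 kcal/mol. Its class, 86 steps computed alike, has a median of -0.3 kcal/mol for that change, with eight of ten from -0.7 kcal/mol to +0.2 kcal/mol: this step lies inside that span. Between B3LYP/def2-SVP and B3LYP-D3(BJ)/def2-SVP the class's median move is small, -0.3 kcal/mol: on a next step of this class computed alike it is the allowance that counts: 0.5 kcal/mol around the barrier at B3LYP/def2-SVP with the median added, as in eight of ten or more of these steps. For this step the sum is 91.3 kcal/mol and the barrier at B3LYP-D3(BJ)/def2-SVP 91.6 kcal/mol: 0.3 kcal/mol apart, within the allowance; with nothing added the two barriers lie 0.0 kcal/mol apart; this step is one of the 86 steps counted.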